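I start from the drawing: `CC(=O)[C:9]#[N+:5][O-:6].N#C/[CH:4]=[CH:7]/C(F)(F)F>>CC(=O)[C:9]1=[N:5][O:6][C@H:4](C#N)[C@H:7]1C(F)(F)F`. An acetyl group sits on C9, and C9 carries a triple bond to N5. N5 bears a formal positive charge. O6 is the terminal oxygen on N5, with a formal negative charge. In the other molecule C4 bears the cyano group and C7 bears the trifluoromethyl group. C4 and C7 share the double bond. I read off what must form. C9-C7 forms. O6-C4 forms. Those two new bonds close a ring of five atoms in the product.

As drawn, from left to right, this step is a 1,3-dipolar cycloaddition of a nitrile oxide to an alkene.

What should I make of it before any number? The forecaster reasoned that the acetyl group lowers the accepting orbital of the dipole. It reasoned that the cyano and trifluoromethyl groups deactivate the alkene as well. Two electron-poor partners should then favour neither electron-demand pathway strongly. That should put the barrier somewhat above that of a nitrile oxide on a plain alkene. It argued that nitrile oxides are reactive dipoles and, mistakenly, that C9 is a good nucleophilic end (in a nitrile oxide the nucleophilic end is the oxygen). In the forecaster's view, those two points should keep the barrier in check. The forecaster reasoned that trading two pi bonds for two sigma bonds should be strongly exothermic. It thought that the groups on the alkene would reduce that gain slightly.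

Now I want the height of the climb. I fix my terms: what follows is electronic energy at ωB97M-V/def2-TZVP on geometries from B3LYP-D3(BJ)/def2-SVP in the gas phase wherever nothing else is named, with each barrier counted from the separated molecules. The calculation finds a 9.7 kcal/mol barrier in electronic energy above the separated molecules at ωB97M-V/def2-TZVP//B3LYP-D3(BJ)/def2-SVP in the gas phase. The blind forecast of 13.0 kcal/mol for the barrier in electronic energy above the separated molecules at ωB97M-V/def2-TZVP//B3LYP-D3(BJ)/def2-SVP in the gas phase lies 3.3 kcal/mol over the calculated value.

That count starts from the separated molecules. I move the zero to the complex of the two partners. Here the climb comes out as a 15.1 kcal/mol barrier in electronic energy above the complex of the two partners at ωB97M-V/def2-TZVP//B3LYP-D3(BJ)/def2-SVP in the gas phase. Counted from the complex of the two partners the barrier in electronic energy at B3LYP-D3(BJ)/def2-SVP in the gas phase is 8.4 kcal/mol higher than counted from the separated molecules. One caution: in a basis of this size each partner borrows the other's basis functions once the two are close, which lowers the complex and the transition state by a few kcal/mol against the separated molecules (basis-set superposition).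

Next I keep the geometries and change the method. Side by side, on the geometries optimised at B3LYP-D3(BJ)/def2-SVP, the saddle point's and those of the minima on both sides, the barrier in electronic energy above the separated molecules in the gas phase comes to 4.2 kcal/mol at B3LYP-D3(BJ)/def2-SVP, 10.5 kcal/mol at B3LYP/6-31G(d), 3.2 kcal/mol at B3LYP-D3(BJ)/6-31G(d), 7.7 kcal/mol at PBE0-D3(BJ)/def2-TZVP and 9.7 kcal/mol at ωB97M-V/def2-TZVP. I take the shifts in turn. In electronic energy in the gas phase, the change from B3LYP-D3(BJ)/def2-SVP to B3LYP/6-31G(d)//B3LYP-D3(BJ)/def2-SVP raises the barrier, counted from the separated molecules, by 6.3 kcal/mol. Next, in electronic energy in the gas phase, the change from B3LYP-D3(BJ)/def2-SVP to B3LYP-D3(BJ)/6-31G(d)//B3LYP-D3(BJ)/def2-SVP lowers the barrier, counted from the separated molecules, by 1.1 kcal/mol. Then, in electronic energy in the gas phase, the change from B3LYP-D3(BJ)/def2-SVP to PBE0-D3(BJ)/def2-TZVP//B3LYP-D3(BJ)/def2-SVP raises the barrier, counted from the separated molecules, by 3.5 kcal/mol.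

I add the medium now. Going from the gas phase to a conductor-like polarizable continuum model of acetonitrile at B3LYP-D3(BJ)/def2-SVP, in electronic energy, raises the barrier, counted from the separated molecules, by 1.5 kcal/mol. Next, going from the gas phase to the SMD (solvation model based on density) continuum model of acetonitrile at B3LYP-D3(BJ)/def2-SVP, in electronic energy, raises the barrier, counted from the separated molecules, by 1.7 kcal/mol. Then, going from the gas phase to a conductor-like polarizable continuum model of toluene at B3LYP-D3(BJ)/def2-SVP, in electronic energy, moves the barrier, counted from the separated molecules, by 0.8 kcal/mol, which counts as about the same. Finally, going from the gas phase to the SMD (solvation model based on density) continuum model of toluene at B3LYP-D3(BJ)/def2-SVP, in electronic energy, raises the barrier, counted from the separated molecules, by 1.9 kcal/mol.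

Where does the step lead? I arrive at a -48.1 kcal/mol reaction energy in electronic energy between the separate, relaxed molecules of the two sides at ωB97M-V/def2-TZVP//B3LYP-D3(BJ)/def2-SVP in the gas phase. On the energy of the whole step, the blind forecast of -46.0 kcal/mol for the reaction energy in electronic energy between the separate, relaxed molecules of the two sides at ωB97M-V/def2-TZVP//B3LYP-D3(BJ)/def2-SVP in the gas phase lies 2.1 kcal/mol over the calculated value. I also find a -42.6 kcal/mol reaction energy in electronic energy between the minima at the two ends of the path at ωB97M-V/def2-TZVP//B3LYP-D3(BJ)/def2-SVP in the gas phase. I note a -32.3 kcal/mol reaction energy in electronic energy between the minima at the two ends of the path at B3LYP-D3(BJ)/def2-SVP in the gas phase.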